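`N#C[C:1]#[N+:8][O-:3].FC(F)(F)Oc1ccc([C:9]#[N:5])cc1`

C1 in `N#C[C:1]#[N+:8][O-:3]` carries a cyano group, and its other neighbour is N8, joined to it by a triple bond. N8 holds O3 and bears the positive formal charge; O3 bears the negative one. In `FC(F)(F)Oc1ccc([C:9]#[N:5])cc1`, C9 and N5 make up the cyano group of the second molecule. C9 sits on a benzene ring, and the trifluoromethoxy group stands para to it. I write the step out: `N#C[C:1]#[N+:8][O-:3].FC(F)(F)Oc1ccc([C:9]#[N:5])cc1>>N#C[c:1]1[n:8][o:3][c:9](-c2ccc(OC(F)(F)F)cc2)[n:5]1`. As drawn, from left to right, this step is a 1,3-dipolar cycloaddition of a nitrile oxide to a cyano group.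

Two bonds must form, C1-N5 and O3-C9. Going round the new ring as drawn, I meet C1, N8, O3, C9 and N5, then C1 again: five atoms. C1 keeps its cyano group in the product, and C9 keeps its benzene ring. The trifluoromethoxy group stays as drawn. At the saddle point the reacting atoms form a ring of five atoms. Now I fix the geometry: the saddle point and the minima on both sides were optimised at B3LYP-D3(BJ)/def2-SVP, and each other level is a single point on those structures.

Three questions are open. How far does the barrier of this one saddle point differ from level to level? How high does it stand at each level? What is the reaction energy at each? The level is B3LYP-D3(BJ)/def2-SVP in the gas phase, the energies are given in electronic energy and a barrier is counted from the separated molecules, unless something else is named.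

I take the shifts first, one basis set after another, and I begin with the level that keeps the basis set of the geometry. Set against B3LYP-D3(BJ)/def2-SVP, PBE0-D3(BJ)/def2-SVP//B3LYP-D3(BJ)/def2-SVP moves the barrier, counted from the separated molecules, by 0.2 kcal/mol: the two values count as about the same; both barriers are in electronic energy in the gas phase. Next, a different basis set comes in. Set against B3LYP-D3(BJ)/def2-SVP, M06-2X/6-31G(d)//B3LYP-D3(BJ)/def2-SVP raises the barrier, counted from the separated molecules, by 3.0 kcal/mol; both barriers are in electronic energy in the gas phase. The third basis set comes last. Set against B3LYP-D3(BJ)/def2-SVP, ωB97X-D/6-311+G(d,p)//B3LYP-D3(BJ)/def2-SVP raises the barrier, counted from the separated molecules, by 4.2 kcal/mol; both barriers are in electronic energy in the gas phase.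

Now I want the barriers themselves, in the same order. My starting point is a barrier that comes to 12.4 kcal/mol above the separated molecules, in electronic energy at B3LYP-D3(BJ)/def2-SVP in the gas phase. Beside it I put a barrier that comes to 12.6 kcal/mol above the separated molecules, in electronic energy at PBE0-D3(BJ)/def2-SVP//B3LYP-D3(BJ)/def2-SVP in the gas phase. Then comes a barrier that comes to 15.4 kcal/mol above the separated molecules, in electronic energy at M06-2X/6-31G(d)//B3LYP-D3(BJ)/def2-SVP in the gas phase. The series closes with a barrier that comes to 16.6 kcal/mol above the separated molecules, in electronic energy at ωB97X-D/6-311+G(d,p)//B3LYP-D3(BJ)/def2-SVP in the gas phase.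

That leaves the two ends of the step, and I keep the order of levels. I write down a -53.1 kcal/mol reaction energy between the separate, relaxed molecules of the two sides, in electronic energy at B3LYP-D3(BJ)/def2-SVP in the gas phase. Next to it stands a -61.4 kcal/mol reaction energy between the separate, relaxed molecules of the two sides, in electronic energy at PBE0-D3(BJ)/def2-SVP//B3LYP-D3(BJ)/def2-SVP in the gas phase. Then I have a -63.2 kcal/mol reaction energy between the separate, relaxed molecules of the two sides, in electronic energy at M06-2X/6-31G(d)//B3LYP-D3(BJ)/def2-SVP in the gas phase. I finish with a -56.5 kcal/mol reaction energy between the separate, relaxed molecules of the two sides, in electronic energy at ωB97X-D/6-311+G(d,p)//B3LYP-D3(BJ)/def2-SVP in the gas phase.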